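The problem as it is set: the reaction is `C[C:1](CO[C:4](N)([OH:6])[NH2:5])=[CH2:3]>>[H]/[N:5]=[C:4](\N)OC[C:1](C)([OH:6])[CH3:3]`, one molecule on each side. How high is the barrier, and how long are the four forming and breaking bonds, C3-H5, C1-O6, N5-H5 and C4-O6, at the transition state? On the convention: energies are given in electronic energy at B3LYP-D3/TZVP in the gas phase, unless something else is named, and a barrier is counted from the reactant as the data set optimised it on its own. The RGD1 data set gives the energies, at B3LYP-D3/TZVP; ours, on the set's geometries, are the bond orders and charges, at B3LYP-D3(BJ)/def2-SVP; the set assigned the saddle point to this reaction with a trained classifier, and it reports no path followed from it at a DFT level.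

The solution begins with the drawn structures. In the reactant, C4 carries four heteroatom groups: the ether oxygen of the tether, an amino group that stays as it is, the hydroxyl oxygen O6, and N5 with its hydrogen H5. The tether runs from that ether oxygen through one methylene group to C1, which bears a methyl group and is doubly bonded to the terminal methylene carbon C3. In the product, O6 sits on C1 and the former H5 sits on C3, which has become a methyl group. So C1-O6 forms and C3-H5 forms, while C4-O6 breaks and N5-H5 breaks. C4-N5 rises to a double bond, and C1-C3 drops to a single bond. The six atoms C1, C3, H5, N5, C4 and O6 make up the ring of the transition state.

What would one say about the barrier from the structures alone? The forecaster reasoned that handing a hydrogen from nitrogen to a carbon of a plain alkene should be the costly part. It reasoned that such an addition of a hydroxyl group across an unactivated double bond would be demanding in the gas phase, even though it thought the carbon that O6 leaves to be well stabilised. For this case the calculation gives a barrier of 67.0 kcal/mol in electronic energy at B3LYP-D3/TZVP in the gas phase (above the reactant as the data set optimised it on its own). On the barrier height: the blind forecast of 39.0 kcal/mol for the barrier in electronic energy at B3LYP-D3/TZVP in the gas phase (above the reactant as the data set optimised it on its own) lies 28.0 kcal/mol under the calculated value. The two sides of the reaction are set apart by a -17.6 kcal/mol reaction energy in electronic energy at B3LYP-D3/TZVP in the gas phase (between the molecules of the two sides, each as the data set optimised it on its own). For the way back the calculation gives a reverse barrier in electronic energy at B3LYP-D3/TZVP in the gas phase (above the product as the data set optimised it on its own) that comes to 84.6 kcal/mol.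

Next come the two bonds to oxygen. The forecaster argued that the two amino groups on C4 would support that carbon as O6 departs, so it expected C4-O6 to be stretched a good deal at the saddle point. The forecaster thought the methyl group would help C1 carry positive character, and it expected the new bond from O6 to C1 to be still long there. The calculation finds a C4-O6 distance of 1.52 Å at the transition state and a C1-O6 distance of 1.96 Å. On the breaking bond: the forecast of 1.90 Å for C4-O6 is 0.38 Å longer than the calculated value. On the forming bond: the forecast of 2.10 Å for C1-O6 is 0.14 Å longer than the calculated value and counts as a hit.

The remaining question is where the hydrogen stands in the ring. The calculated saddle point has a C3-H5 distance of 1.21 Å and an N5-H5 distance of 1.62 Å.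

How far has each bond changed in that one picture? A word on the measure: the bond orders are of Wiberg's kind, in the IAO basis and the charges are IAO charges, at B3LYP-D3(BJ)/def2-SVP on the data set's geometries. For the hydrogen's pair of bonds, N5-H5 has made 73% of its change in bond order at the transition state, and C3-H5 has made 69% of its change in bond order. For the oxygen's pair, C1-O6 has made 41% of its change in bond order, and C4-O6 has made 22% of its change in bond order. Comparing the two breaking bonds directly, the bond order of N5-H5 at the transition state, 0.26, is smaller than that of C4-O6, 0.75. The ring as a whole shows a synchronicity of 0.74 at the transition state.

In short: a barrier of 67.0 kcal/mol in electronic energy at B3LYP-D3/TZVP in the gas phase (above the reactant as the data set optimised it on its own); C3-H5 at 1.21 Å and C1-O6 at 1.96 Å and N5-H5 at 1.62 Å and C4-O6 at 1.52 Å at the transition state.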